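Start with the groups on the drawing of this step: `CO/[CH:6]=[CH:7]/[CH:9]=[O:8].CN(C)[CH:2]=[CH2:5]>>CO[C@@H:6]1[CH:7]=[CH:9][O:8][C@@H:2](N(C)C)[CH2:5]1`. In `CO/[CH:6]=[CH:7]/[CH:9]=[O:8]` a methoxy group sits on C6, and C6 carries a double bond to C7. C7 is joined to C9, the aldehyde carbon, and C9 carries a double bond to O8. So you have a chain of four atoms, C6, C7, C9 and O8, with the methoxy group at one terminus and the oxygen at the other. In `[CH2:5]=[CH:2]N(C)C` a dimethylamino group sits on C2, and C2 carries a double bond to C5, a methylene end.

As drawn, from left to right, this step is a hetero-Diels-Alder reaction of a heterodiene with an alkene.

Now read the two sides against each other. C6-C5 forms and O8-C2 forms, so a ring of six atoms closes: O8, C2, C5, C6, C7 and C9. In that ring, drawn in `CO[C@@H:6]1[CH:7]=[CH:9][O:8][C@@H:2](N(C)C)[CH2:5]1`, C6 keeps the methoxy group, C2 keeps the dimethylamino group, and O8 stands between C2 and C9. C7-C9 rises to a double bond, C6-C7 drops to a single bond, C9-O8 drops to a single bond, and C5-C2 drops to a single bond. The transition state is exo, with the dimethylamino group as the reference group.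

Two new bonds in one step leave you something to ask, and we will ask it while walking along the path. A word on the numbers you will meet there. Unless something else is named, barriers are counted from the complex of the two partners and given in electronic energy, in the gas phase, at B3LYP-D3(BJ)/def2-SVP. The bond orders are of Wiberg's kind, in the IAO basis and the charges are IAO charges.

Keep your eye on C6-C5 and O8-C2 from here on. Where does the transition state lie? The transition state lies at 39% of the stretch of the path in which the bonds change. At that place, look at C6-C5 and O8-C2: once 39% of the stretch of the path in which the bonds change lies behind, the electronic energy at B3LYP-D3(BJ)/def2-SVP in the gas phase has come to 19.6 kcal/mol above the complex of the two partners; C6-C5 measures 1.94 Å (bond order 0.54), O8-C2 measures 2.42 Å (0.14). How high is that climb? The calculation gives a 19.6 kcal/mol barrier at B3LYP-D3(BJ)/def2-SVP in the gas phase, in electronic energy, above the complex of the two partners. Right beside it stands a 21.9 kcal/mol barrier at ωB97M-V/def2-TZVP//B3LYP-D3(BJ)/def2-SVP in the gas phase, in electronic energy, above the complex of the two partners. Is the transition state early or late? Judged by how far the bond changes have come at the transition state, 36% on average (under 40% early, over 60% late), the transition state is early; the per cent of the stretch says where it lies on the way, which is another measure. The path has a single stage.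

And do the two new bonds change together or one after the other? Along the path O8-C2 lags behind C6-C5. Take each new bond on its own: C6-C5 has made half of its change by 36% of the stretch of the path in which the bonds change, and O8-C2 has made half of its change by 72% of that stretch.

Now look again at C6-C5 and O8-C2: once 97% of the stretch of the path in which the bonds change lies behind, the electronic energy at B3LYP-D3(BJ)/def2-SVP in the gas phase has come to 1.1 kcal/mol above the complex of the two partners; C6-C5 measures 1.55 Å (bond order 0.96), O8-C2 measures 1.59 Å (0.76). At 97% of that stretch the path is not yet at its end: the energy there lies 10.9 kcal/mol above the minimum at the product end of the path. The step as a whole comes with a -9.8 kcal/mol reaction energy at B3LYP-D3(BJ)/def2-SVP in the gas phase, in electronic energy, between the minima at the two ends of the path.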